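Look at the board with me and start at the reactant end of the path, with the step as drawn: `C[Si](C)(C)[C:9]1=[CH:4][C@@H:5](C)[S:3](=O)(=O)[CH2:2]1>>C[Si](C)(C)[C:9](/[CH:4]=[CH:5]\C)=[CH2:2].O=[S:3]=O`. What stands on the left? One molecule, a five-membered ring. Walk round it with me. S3 carries two oxygen atoms and is bonded to C2, a methylene carbon, and to C5. C2 is bonded to C9, C9 holds the trimethylsilyl group, and a double bond runs from C9 to C4. C4 has one hydrogen and is bonded to C5, and C5 holds a methyl group and is bonded back to S3. Can you see that the sulfur has a carbon neighbour on each side, and that the double bond sits between C9 and C4, the two ring atoms that touch no sulfur?

What stands on the right? Two molecules. One is sulfur dioxide, with S3 and its two oxygen atoms and no carbon. The other is an open chain of the four carbons C2, C9, C4 and C5, with the trimethylsilyl group still on C9 and the methyl group still on C5.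

The step drawn here, read from left to right, is a cheletropic loss of sulfur dioxide from a 3-sulfolene to a diene.

Now read off what has to change; you need nothing but the two drawings. Two bonds break: C5-S3 and C2-S3. C5-C4 rises to a double bond. C9-C2 rises to a double bond. C4-C9 drops to a single bond. That makes five bonds on your list, and they are all the bonds of the ring.

Three things are open. Where along the path does the transition state lie? How high is it? And do the two bonds to sulfur change together, or one after the other?

Let us fix our terms: what follows is electronic energy at B3LYP-D3(BJ)/def2-SVP in the gas phase wherever nothing else is named, with each barrier counted from the minimum at the reactant end of the path. Bond orders are Wiberg bond orders in the IAO basis.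

Now stand on the path with your eye on the two bonds to sulfur, C5-S3 and C2-S3, and on the energy of the molecule at that spot. 51% into the stretch of the path in which the bonds change, the electronic energy at B3LYP-D3(BJ)/def2-SVP in the gas phase stands at 23.6 kcal/mol above the minimum at the reactant end of the path; C5-S3 is 2.43 Å long (bond order 0.29), C2-S3 is 2.24 Å long (0.39).

Where, then, is the transition state? The transition state comes at 52% of the stretch of the path in which the bonds change, and judged by how far the bond changes have come, the transition state is central.

And how high is it? The calculation gives a barrier in electronic energy above the minimum at the reactant end of the path at B3LYP-D3(BJ)/def2-SVP in the gas phase that comes to 23.5 kcal/mol. Right beside it, you have a barrier in electronic energy above the minimum at the reactant end of the path at ωB97M-V/def2-TZVP//B3LYP-D3(BJ)/def2-SVP in the gas phase that comes to 39.1 kcal/mol.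

What about the sequence of the two bonds to sulfur? C5-S3 is half changed at 43% of the stretch of the path in which the bonds change, and C2-S3 is half changed at 50% of that stretch. How many stages does the path have? The path has a single stage.

Now move on along the path. Keep your eye on the same two bonds, C5-S3 and C2-S3, and on the energy. 74% into the stretch of the path in which the bonds change, the electronic energy at B3LYP-D3(BJ)/def2-SVP in the gas phase stands at 19.2 kcal/mol above the minimum at the reactant end of the path; C5-S3 is 2.66 Å long (bond order 0.11), C2-S3 is 2.50 Å long (0.18).

At 74% of that stretch the path is not yet at its end: the energy there lies 15.9 kcal/mol above the minimum at the product end of the path. The step as drawn carries a reaction energy in electronic energy between the minima at the two ends of the path at B3LYP-D3(BJ)/def2-SVP in the gas phase that comes to 3.3 kcal/mol. This step's reaction energy is better taken from ωB97M-V/def2-TZVP, which on the same geometries gives +17.9 kcal/mol.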